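The groups at the reacting atoms can be read straight from the drawing: `c1cc([C:10]([CH:9]=[C:5]=[O:1])=[O:6])co1.C[C:7](C(F)(F)F)=[O:4]>>C[C@@:7]1(C(F)(F)F)[O:6][C:10](c2ccoc2)=[CH:9][C:5](=[O:1])[O:4]1`. As drawn, from left to right, this step is a [4+2] cycloaddition of an alpha-oxoketene with a carbonyl compound to a 1,3-dioxin-4-one. The left-hand molecule has a short chain of three carbons. C10 carries a furan ring, joined through a ring carbon that does not touch the ring oxygen, and a carbonyl oxygen, O6. Next to it stands C9, which bears one hydrogen and is double-bonded to C5. C5 is the central carbon of the ketene unit and is also double-bonded to O1. O6, C10, C9 and C5 make a four-atom chain, with O6 and C5 at its two ends. The partner is a ketone. Its carbonyl carbon, C7, carries a methyl group and a trifluoromethyl group, and its oxygen is O4. No hydrogen moves in this step and nothing leaves. Neither the furan ring nor the methyl and trifluoromethyl groups have a bond that changes as drawn. Two bonds form: O6-C7 and C5-O4. O6-C10 drops to a single bond. C10-C9 rises to a double bond. C9-C5 drops to a single bond, and C7-O4 drops to a single bond. The product has one new six-membered ring, running O6, C7, O4, C5, C9, C10, with a carbon-carbon double bond between C10 and C9. C7 now bears two ring oxygens beside its methyl and trifluoromethyl groups, and it is drawn as a stereocentre of one configuration. C5 stands in the ring as a carbonyl carbon bearing O1 and O4. Barriers from the complex of the two partners, in electronic energy, in the gas phase, on geometries optimised at B3LYP-D3(BJ)/def2-SVP. The two molecules first bind to a complex that lies 10.8 kcal/mol below them at B3LYP-D3(BJ)/def2-SVP; the saddle point lies above that complex and 3.3 kcal/mol below the separated molecules: hence the barriers here count from the complex. The depth of the complex is no sharp number here: in a double-zeta basis close partners borrow each other's basis functions, and that lowers both the complex and the transition state by a few kcal/mol against the separated molecules. This step's barrier is 7.5 kcal/mol at B3LYP-D3(BJ)/def2-SVP and 10.8 kcal/mol at ωB97M-V/def2-TZVP: it moves by +3.3 kcal/mol. Of its class 248 steps are computed alike: for them that move has a median of +3.2 kcal/mol, and eight of ten lie between +2.1 kcal/mol and +3.8 kcal/mol: this step lies inside that span. What to allow for on a next step of this class computed alike: 1.1 kcal/mol around the barrier at B3LYP-D3(BJ)/def2-SVP with the class's median added, as in eight of ten or more of these steps. This step's own sum, 10.7 kcal/mol, misses its barrier at ωB97M-V/def2-TZVP by 0.1 kcal/mol: within the allowance; without the median added the miss is 3.3 kcal/mol; this step is one of the 248 steps counted.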